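The forecaster thought first of what the two molecules would have to give up to meet. The reaction as drawn is `Clc1cccc([N:2]=[N+:8]=[N-:5])c1.C=CC(=O)[CH:1]=[CH2:3]>>C=CC(=O)[C@H:1]1[N:5]=[N:8][N:2](c2cccc(Cl)c2)[CH2:3]1`. As drawn, from left to right, this step is a 1,3-dipolar cycloaddition of an azide to an alkene. Partner A is `[N-:5]=[N+:8]=[N:2]c1cccc(Cl)c1`, which bears N2, N5 and N8, and partner B is `C=CC(=O)[CH:1]=[CH2:3]`, which bears C1 and C3.

What must change between the two sides? Two bonds form, N2-C3 and N5-C1, and a ring of five atoms closes, made of C1, C3, N2, N8 and N5. C3-C1 drops to a single bond, and N2-N8 drops to a single bond. The aryl ring stays on N2 with its chlorine meta to the azide. In the product C1 carries the carbonyl group, C3 is a methylene end, and the second vinyl group stays as drawn.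

What would the barrier be made of? The forecaster reasoned that the cost would lie in bending the azide and pyramidalising the two alkene carbons. It reasoned that conjugation between the reacting vinyl group and the carbonyl would be lost as well. The aryl group on N2 should temper the reactivity of the azide. It judged these costs and guessed a figure for the barrier above the complex of the two partners.

How long would the forming bonds be? The forecaster reasoned that the carbonyl would make C3 the most electron-poor site. The aryl ring on N2 should withdraw from the azide and spread its charge, so the stronger early interaction should be between N2 and C3. N5 would have to reach C1, the substituted carbon, which would also have to abandon conjugation with the ketone. The forecaster expected N2-C3 to be the shorter forming bond and N5-C1 the longer, and it guessed a length for each.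

And the look of the transition state? Both forming bonds should still be long at that point, and the alkene should be only partly pyramidalised. The forecaster judged the transition state to be central.

What does the saddle point look like in the calculation? The optimised structure has a single imaginary frequency of 361i cm-1. The reacting atoms form a ring of five atoms there, and the shape is s-cis: the oxygen of the carbonyl group on C1 lies on the same side of its bond to C1 as the double bond C3-C1.

Now the bond from the aryl-bearing nitrogen to the methylene carbon. The structure has an N2-C3 distance of 2.06 Å at the transition state. The forecast of 2.15 Å for N2-C3 proved 0.09 Å too long, which counts as a hit.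

At the other end of the azide the structure has an N5-C1 distance of 2.24 Å. The forecast of 2.32 Å for N5-C1 proved 0.08 Å too long, which counts as a hit.

In the closed ring these bonds come to an N2-C3 distance of 1.46 Å at the product end of the path and an N5-C1 distance of 1.49 Å. Of the stretching of the two forming bonds in the imaginary mode, N2-C3 makes up 45%.

How far have the bonds come at the saddle point? By bond order is meant the Wiberg bond order in the IAO basis, by charge the IAO charge, at B3LYP-D3(BJ)/def2-SVP. The new contacts carry a bond order of 0.38 for N2-C3 at the transition state and a bond order of 0.30 for N5-C1. The azide chain and the reacting double bond stand at a bond order of 1.39 for N2-N8, a bond order of 1.50 for C3-C1 and a bond order of 2.13 for N5-N8. N2-C3 stands at 39% of its change in bond order, and N5-C1 stands at 31% of its change in bond order. The two forming bonds have made 35% of their change in bond order on average. Along the path the bonds change in one stage. The blind forecast that the transition state would be central does not hold: the transition state is early.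

How much charge has crossed between the partners at this point? The calculation assigns a net charge of 0.01 e on partner A at the transition state and a net charge of -0.01 e on partner B at the transition state.

Now the energies. Unless something else is named, barriers are counted from the complex of the two partners and given in electronic energy, in the gas phase, at ωB97M-V/def2-TZVP//B3LYP-D3(BJ)/def2-SVP. Which frontier orbitals face each other across the narrower gap? Partner A brings the HOMO of partner A at -6.6 eV at B3LYP-D3(BJ)/def2-SVP and the LUMO of partner A at -1.4 eV at B3LYP-D3(BJ)/def2-SVP. Partner B brings the HOMO of partner B at -7.0 eV at B3LYP-D3(BJ)/def2-SVP and the LUMO of partner B at -2.3 eV at B3LYP-D3(BJ)/def2-SVP. The gap from the HOMO of partner B to the LUMO of partner A at B3LYP-D3(BJ)/def2-SVP, 5.7 eV, is larger than the gap from the HOMO of partner A to the LUMO of partner B at B3LYP-D3(BJ)/def2-SVP, 4.3 eV.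

What does it cost to bring the two molecules into shape? The electronic distortion energy of partner A at B3LYP-D3(BJ)/def2-SVP in the gas phase, 19.1 kcal/mol, is larger than that of partner B, 5.6 kcal/mol. Once they are so shaped, the calculation has an electronic interaction energy of -15.4 kcal/mol between the two distorted partners at the transition state at B3LYP-D3(BJ)/def2-SVP in the gas phase. The 19.1 kcal/mol of electronic energy to distort partner A, the 5.6 kcal/mol of electronic energy to distort partner B and the electronic interaction energy of -15.4 kcal/mol between them add up to the barrier of 9.3 kcal/mol in electronic energy above the separated molecules at B3LYP-D3(BJ)/def2-SVP in the gas phase.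

What does the whole step deliver? The two ends of the path are separated by a reaction energy of -25.7 kcal/mol in electronic energy between the minima at the two ends of the path at ωB97M-V/def2-TZVP//B3LYP-D3(BJ)/def2-SVP in the gas phase.

How high is the climb from the complex itself? The calculation arrives at a barrier of 20.2 kcal/mol in electronic energy above the complex of the two partners at ωB97M-V/def2-TZVP//B3LYP-D3(BJ)/def2-SVP in the gas phase. The blind forecast of 19.0 kcal/mol for the barrier in electronic energy above the complex of the two partners at ωB97M-V/def2-TZVP//B3LYP-D3(BJ)/def2-SVP in the gas phase proved 1.2 kcal/mol too low, which counts as a hit.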